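`CN(C)[C:7]([O:1][C@H:4](C(=O)C(F)(F)F)[CH:5]=[CH2:2])=[CH2:3]`

Trace this step along its path, and state how high the barrier is, where the transition state lies and how the changing bonds are ordered.

The reacting atoms form a ring of six atoms, C3, C7, O1, C4, C5 and C2, a boat at the transition state. As drawn, the reaction is `CN(C)[C:7]([O:1][C@H:4](C(=O)C(F)(F)F)[CH:5]=[CH2:2])=[CH2:3]>>CN(C)[C:7](=[O:1])[CH2:3][CH2:2]/[CH:5]=[CH:4]\C(=O)C(F)(F)F`. In the reactant, O1 links C7 to C4. C7 carries the dimethylamino group and a double bond to the methylene end C3. C4 carries a carbonyl group with a trifluoromethyl group on it, and also C5, which is double-bonded to the methylene end C2. The ring is thus open between C3 and C2, and those two atoms are the ends of two separate double bonds. The dimethylamino group and the carbonyl group on C4 stay outside the ring.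

On the product side, C3-C2 forms and O1-C4 breaks. C7-O1 rises to a double bond, which gives a dimethylamide group at C7, and C3-C7 drops to a single bond. C4-C5 rises to a double bond and C5-C2 drops to a single bond, which places the new double bond next to the carbonyl group on C4. As drawn, from left to right, this step is a Claisen-type [3,3]-sigmatropic rearrangement of an allyl vinyl or allyl aryl ether, sulfide or amine.

The changes can now be followed along the path. Unless something else is named, an energy here is an electronic energy at B3LYP-D3(BJ)/def2-SVP in the gas phase and a barrier is counted from the minimum at the reactant end of the path. For the state of each bond, by bond order is meant the Wiberg bond order in the IAO basis. The two bonds to look at are C3-C2 and O1-C4. Once 1% of the stretch of the path in which the bonds change lies behind, the electronic energy at B3LYP-D3(BJ)/def2-SVP in the gas phase has come to 7.2 kcal/mol above the minimum at the reactant end of the path; C3-C2 measures 3.26 Å (bond order 0.02), O1-C4 measures 1.47 Å (0.86).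

Where does the transition state lie? The transition state is reached at 43% of the stretch of the path in which the bonds change. How high is it? The calculation gives a 16.8 kcal/mol barrier at B3LYP-D3(BJ)/def2-SVP in the gas phase, in electronic energy, above the minimum at the reactant end of the path. Beside it stands a 23.9 kcal/mol barrier at ωB97M-V/def2-TZVP//B3LYP-D3(BJ)/def2-SVP in the gas phase, in electronic energy, above the minimum at the reactant end of the path. How far have the bond changes come at that point? Judged by how far the bond changes have come at the transition state, 35% on average (under 40% early, over 60% late), the transition state is early; the per cent of the stretch says where it lies on the way, which is another measure.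

Do C3-C2 and O1-C4 change together or one after the other? Along the path C3-C2 lags behind O1-C4. O1-C4 is half changed at 43% of the stretch of the path in which the bonds change, and C3-C2 is half changed at 66% of that stretch. The path has a single stage.

The same two bonds, C3-C2 and O1-C4, are the ones to look at once more. Once 98% of the stretch of the path in which the bonds change lies behind, the electronic energy at B3LYP-D3(BJ)/def2-SVP in the gas phase has come to 22.2 kcal/mol below the minimum at the reactant end of the path; C3-C2 measures 1.77 Å (bond order 0.89), O1-C4 measures 2.46 Å (0.03). From the point at 98% of that stretch the energy has 15.8 kcal/mol yet to fall to the minimum at the product end of the path. The calculation puts the step at a -38.0 kcal/mol reaction energy at B3LYP-D3(BJ)/def2-SVP in the gas phase, in electronic energy, between the minima at the two ends of the path.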